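`C[C:6](C)=[S+:3][O-:9].C[C:2]#[C:4]c1ccc([N+](=O)[O-])cc1`

Ring to keep in view: C6, S3, O9, C2 and C4, five atoms, all read off this reaction: `C[C:6](C)=[S+:3][O-:9].C[C:2]#[C:4]c1ccc([N+](=O)[O-])cc1>>C[C:6]1(C)[S:3][O:9][C:2](C)=[C:4]1c1ccc([N+](=O)[O-])cc1`. As drawn, from left to right, this step is a 1,3-dipolar cycloaddition of a sulfine (a thiocarbonyl oxide) to an alkyne.

Left side, two molecules. In the sulfine, C6 is double-bonded to S3, S3 carries a formal plus charge, O9 carries a formal minus charge, and two methyl groups sit on C6. In the alkyne, C2 and C4 are joined by a triple bond, C2 carries a methyl group, and C4 carries a benzene ring with a nitro group para to the alkyne.

Right side, one molecule: a five-membered ring with sulfur and oxygen bonded to each other. Note for later: which end of the alkyne meets which end of the sulfine is fixed by the drawing, and it is easy to swap them. C6-C4 forms, joining the sulfine's carbon to the aryl-bearing alkyne carbon. O9-C2 forms, joining the sulfine's oxygen to the methyl-bearing alkyne carbon. Both new bonds run between the two starting molecules. C6-S3 drops to a single bond. C4-C2 is drawn triple on the left and double on the right. The formal charges on S3 and O9 are gone on the right. C6 is now a quaternary carbon, and C2 and C4 are alkene carbons, with the methyl group at one end of the ring's double bond and the aryl ring at the other.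

Both reaction energies are taken between the separate, relaxed molecules of the two sides, the reactant side's energy being taken off the product side's; the class is one in which two molecules become one; everything here is at B3LYP-D3(BJ)/def2-SVP in the gas phase, the geometries and harmonic frequencies too; each species counts as an ideal gas at 1 atm, 298.15 K. This step's reaction energy is -55.7 kcal/mol in electronic energy and -36.3 kcal/mol in free energy: a correction of +19.4 kcal/mol. The entropy term alone comes to +16.4 kcal/mol: the product is one molecule where two moved and turned freely, and that motion is now vibration; the rest of the correction, +3.0 kcal/mol, is zero-point energy and thermal enthalpy. Across all classes, over 22,021 computed steps in which two molecules become one (none larger than 28 non-hydrogen atoms), the middle one of the corrections is +18.1 kcal/mol; four in five stay between +16.1 kcal/mol and +19.7 kcal/mol; so a step of no known class is estimated by its electronic reaction energy plus 18.1 kcal/mol, with 2.0 kcal/mol as the margin. The margin is too narrow for some kinds of joining, though, whose correction is only about 15 kcal/mol. In this one class 679 steps are counted: median correction +17.8 kcal/mol, four fifths of them between +16.3 kcal/mol and +19.2 kcal/mol; the step told here stands over that range. The class's rule gives a further step's reaction energy in free energy as its electronic reaction energy plus 17.8 kcal/mol, give or take 1.5 kcal/mol, that range's farthest reach from its median; the two margins come from how far the corrections scatter; the error of the level itself is in neither. The coarser rule, worked on this step, gives -37.6 kcal/mol where the calculation has -36.3 kcal/mol: 1.3 kcal/mol apart, inside the coarser rule's margin of 2.0 kcal/mol. By the class's rule the estimate is -55.7 kcal/mol plus 17.8 kcal/mol, or -37.9 kcal/mol: a gap of 1.6 kcal/mol to the computed -36.3 kcal/mol, outside that rule's margin of 1.5 kcal/mol; on this step the rule by the count of molecules is the closer of the two. The def2-SVP basis is too small for the bonds of oxidised sulfur. B3LYP-D3(BJ)/def2-SVP puts this step's electronic reaction energy too low: on the same geometries ωB97M-V/def2-TZVP gives -46.5 kcal/mol.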